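`C[C:5](=[CH2:9])[N-:8][N+:1]#[C:6]c1ccc(F)cc1`

Let us start at the left of the board with what the drawing gives us. C6 carries a para-fluorophenyl ring, and on that ring the fluorine stands opposite C6. C5 carries a methyl group and the methylene end C9. Between C5 and C6 lie the two nitrogens: N8 bears the formal negative charge and N1 the formal positive charge. Five atoms thus lie in a row, C9, C5, N8, N1 and C6, and the ends of that row are C9 and C6.

Here is the step as drawn: `C[C:5](=[CH2:9])[N-:8][N+:1]#[C:6]c1ccc(F)cc1>>C[C:5]1=[N:8][N:1]=[C:6](c2ccc(F)cc2)[CH2:9]1`.

As drawn, from left to right, this step is a 1,5-electrocyclisation of an N-vinyl nitrile imine.

The one new bond is C6-C9, and it closes a ring of five atoms. C5-C9 drops to a single bond and N8-C5 rises to a double bond. C6-N1 is drawn triple on the left and double on the right. The formal charges are gone from the right-hand side.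

We take the saddle point and the minima on both sides as optimised at B3LYP-D3(BJ)/def2-SVP in the gas phase. Each of the other levels on our board is a single point on those geometries. How high is the barrier to this ring closure? How far does that number differ from level to level? And what reaction energy goes with each?

What follows is electronic energy at B3LYP-D3(BJ)/def2-SVP in the gas phase, with each barrier counted from the reactant at its lowest located minimum, wherever nothing else is named.

Between reactant and ring, the calculation places a barrier of 16.5 kcal/mol in electronic energy above the reactant at its lowest located minimum at B3LYP-D3(BJ)/def2-SVP in the gas phase. Next on the board we write a barrier of 16.1 kcal/mol in electronic energy above the reactant at its lowest located minimum at M06-2X/6-31G(d)//B3LYP-D3(BJ)/def2-SVP in the gas phase. Beside it goes a barrier of 15.0 kcal/mol in electronic energy above the reactant at its lowest located minimum at PBE0-D3(BJ)/def2-TZVP//B3LYP-D3(BJ)/def2-SVP in the gas phase. Under that we put a barrier of 16.3 kcal/mol in electronic energy above the reactant at its lowest located minimum at ωB97X-D/def2-SVP//B3LYP-D3(BJ)/def2-SVP in the gas phase. The column closes with a barrier of 15.3 kcal/mol in electronic energy above the reactant at its lowest located minimum at ωB97X-D/def2-TZVP//B3LYP-D3(BJ)/def2-SVP in the gas phase.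

Now we turn to the right-hand end of the step, the neutral ring, and start a second column in the same order. At its head stands a reaction energy of -41.1 kcal/mol in electronic energy between the reactant and the product, each at its lowest located minimum at B3LYP-D3(BJ)/def2-SVP in the gas phase. Then comes a reaction energy of -50.2 kcal/mol in electronic energy between the reactant and the product, each at its lowest located minimum at M06-2X/6-31G(d)//B3LYP-D3(BJ)/def2-SVP in the gas phase. The third entry is a reaction energy of -46.9 kcal/mol in electronic energy between the reactant and the product, each at its lowest located minimum at PBE0-D3(BJ)/def2-TZVP//B3LYP-D3(BJ)/def2-SVP in the gas phase. The fourth entry is a reaction energy of -48.9 kcal/mol in electronic energy between the reactant and the product, each at its lowest located minimum at ωB97X-D/def2-SVP//B3LYP-D3(BJ)/def2-SVP in the gas phase. The fifth entry is a reaction energy of -49.0 kcal/mol in electronic energy between the reactant and the product, each at its lowest located minimum at ωB97X-D/def2-TZVP//B3LYP-D3(BJ)/def2-SVP in the gas phase.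

Back to the barrier column, then, with the question of distance: how far does each single point stand from the entry at its head? We go down the column line by line. We begin with the second line: set against B3LYP-D3(BJ)/def2-SVP, M06-2X/6-31G(d)//B3LYP-D3(BJ)/def2-SVP moves the barrier, counted from the reactant at its lowest located minimum, by 0.4 kcal/mol: the two values count as about the same; both barriers are in electronic energy in the gas phase. On the third line, set against B3LYP-D3(BJ)/def2-SVP, PBE0-D3(BJ)/def2-TZVP//B3LYP-D3(BJ)/def2-SVP lowers the barrier, counted from the reactant at its lowest located minimum, by 1.5 kcal/mol; both barriers are in electronic energy in the gas phase. On the fourth line, set against B3LYP-D3(BJ)/def2-SVP, ωB97X-D/def2-SVP//B3LYP-D3(BJ)/def2-SVP moves the barrier, counted from the reactant at its lowest located minimum, by 0.2 kcal/mol: the two values count as about the same; both barriers are in electronic energy in the gas phase. And at the foot of the column, set against B3LYP-D3(BJ)/def2-SVP, ωB97X-D/def2-TZVP//B3LYP-D3(BJ)/def2-SVP lowers the barrier, counted from the reactant at its lowest located minimum, by 1.2 kcal/mol; both barriers are in electronic energy in the gas phase.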